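You want the bonds to be made and broken, each by its atom labels, so start from the drawing: `O=C[N:7]=[CH2:1].C[CH2:5][CH2:6][OH:4]>>[O:4]=[CH2:6].C[CH2:5][CH2:1][NH:7]C=O`. The steps classed with this one are steps that start from two molecules, taken from a public data set and computed anew; they share one pattern of bonds with it: a carbon-carbon bond forms, a hydrogen-nitrogen bond forms, a carbon-carbon bond breaks, a hydrogen-oxygen bond breaks, a carbon-oxygen single bond becomes a double bond and a carbon-nitrogen double bond becomes a single bond. In the steps of one class the same bonds change and the same ones share an atom; the members have at most 10 non-hydrogen atoms.

What are the two molecules? On the left you have an imine: C1 is a methylene carbon, bearing two hydrogens and joined by a double bond to N7, and N7 carries a formyl group. Beside it stands propanol, a chain of three carbons. C5 is a methylene carbon bearing the terminal methyl group; it is joined to C6, a second methylene carbon; C6 bears O4, and O4 bears H4.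

Which bonds are lost? In the alcohol, C6-C5 breaks and O4-H4 breaks. Which bonds replace them? C5, with its methyl group and two hydrogens, forms the new bond C5-C1 at the methylene end of the imine, and H4 forms the new bond H4-N7 at the nitrogen. What happens to the two remaining bonds? C6-O4 rises to a double bond, and C1-N7 drops to a single bond. How many atoms take part? Six: at the saddle point, C1, N7, H4, O4, C6 and C5 form a ring.

And on the right? C6 and O4 now make up formaldehyde, and the other product is a formamide: N7 bears the former H4, the formyl group and a propyl chain attached through C1.

The two barriers are taken from the separated molecules; one level serves throughout, B3LYP-D3(BJ)/def2-SVP, for geometries and harmonic frequencies too; free energies are for ideal gases at 1 atm each, 298.15 K; in this class two molecules meet at the saddle point. Zero-point energy, thermal enthalpy and entropy all change on the way up; the first two changes, and minus the temperature times the third, make the electronic barrier a free energy of activation. This step's barrier is 53.8 kcal/mol in electronic energy and 63.7 kcal/mol in free energy: a correction of +9.9 kcal/mol. By itself the entropy term is +12.3 kcal/mol: two molecules that moved freely are one unit at the saddle point, and that motion is now vibration. In the 129 steps counted for this class the median correction is +11.1 kcal/mol, four in five from +9.9 kcal/mol to +12.4 kcal/mol; this step's correction lies at the lower end of that range. To estimate a further step of this class, add 11.1 kcal/mol to its electronic barrier and expect to be within 1.3 kcal/mol, as for at least four in five counted steps. Applied here the rule yields 64.9 kcal/mol, the calculation 63.7 kcal/mol; that leaves 1.2 kcal/mol, which is inside the margin. On the same geometries the more reliable ωB97M-V/def2-TZVP gives this step an electronic barrier of 65.4 kcal/mol.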